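`CC[C:8]#[N+:7][CH2-:5].C[Se][CH:1]=[CH2:4]>>CC[C:8]1=[N:7][CH2:5][CH2:4][C@@H:1]1[Se]C`

`CC[C:8]#[N+:7][CH2-:5].C=CC[CH:1]=[CH2:4]>>C=CC[C@@H:1]1[C:8](CC)=[N:7][CH2:5][CH2:4]1`

As drawn, from left to right, either reaction is a 1,3-dipolar cycloaddition of a nitrile ylide to an alkene.

Same in both: the nitrile ylide and the way it adds across a terminal alkene. In the ylide, N7 carries the formal plus charge, C5 is the methylene end with the formal minus charge, and C8 is the nitrile carbon, with an ethyl group on it. Each alkene has C4 as its unsubstituted methylene end and C1 as its substituted carbon. Two bonds form in both reactions: C8-C1 and C5-C4. C1-C4 drops to a single bond, and N7-C8 drops from a triple to a double bond. Nothing is drawn as breaking outright.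

The one change is the group on C1, an atom that gains a bond. In the methylseleno member the alkene is methyl vinyl selenide: selenium sits directly on C1 and carries a methyl group. In the allyl member the group on C1 is allyl, attached through its methylene carbon. That alkene is a diene, and its other carbon-carbon double bond stays as drawn in the product. Each product is a five-membered ring of four carbons and one nitrogen, with a carbon-nitrogen double bond in the ring. The ethyl group and the varied group stand on neighbouring ring carbons.

A barrier means, for both members, the height above the separated molecules; all barriers here are electronic energies in the gas phase; gaps of 1.0 kcal/mol or less are left uncalled; no structure is optimised anew for either level: the geometries are those of B3LYP-D3(BJ)/def2-SVP.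

At M06-2X/def2-TZVP the calculation gives 4.9 kcal/mol for the methylseleno member and 5.8 kcal/mol for the allyl member; at 0.9 kcal/mol apart the two are too close to call.

The methylseleno member's barrier stands at 4.1 kcal/mol and the allyl member's at 5.5 kcal/mol at ωB97M-V/def2-TZVP; the gap is 1.4 kcal/mol, and the lower barrier is the methylseleno member's.

The methylseleno member's barrier moves by -0.8 kcal/mol from M06-2X/def2-TZVP to ωB97M-V/def2-TZVP, the allyl member's by -0.3 kcal/mol; the gap, the allyl member's barrier less the methylseleno member's, goes from +0.9 kcal/mol to +1.4 kcal/mol: a move of 0.5 kcal/mol.

For the 177 pairs counted in this class, which 187 reactions make up, a barrier's move has a median size of 0.2 kcal/mol, a gap's move one of 0.2 kcal/mol, and eight of ten gaps move by no more than 0.4 kcal/mol; taken over the 133 pairs whose gap is called at M06-2X/def2-TZVP: the same order at ωB97M-V/def2-TZVP in 129, the other order in none, too close to call in 4; the class's count takes in this pair too.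

For a further pair of this class, the gap at M06-2X/def2-TZVP stands for the gap at ωB97M-V/def2-TZVP, give or take 0.4 kcal/mol in eight cases of ten; a barrier by itself moves by 0.2 kcal/mol in the median, no further than a gap (0.2 kcal/mol); these numbers are on the change of level alone, not on how true either level is.

The gap of this pair moves by 0.5 kcal/mol, which lies beyond the 0.4 kcal/mol that covers eight cases of ten; at M06-2X/def2-TZVP the two are too close to call; at ωB97M-V/def2-TZVP the methylseleno member has the lower barrier.

How often such an estimate holds was counted on some computed cases of the class; for further cases it may hold less often.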